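`C=[C:3](/[C:5](N)=[CH:7]\C)[N:4](C)N`

An amino group sits on C5, a methyl group and one hydrogen on C7, and a methyl group and an amino group on N4, as drawn in `C=[C:3](/[C:5](N)=[CH:7]\C)[N:4](C)N>>C=[C:3]1[C-:5](N)[C@H:7](C)[N@+:4]1(C)N`. In this step, as in every member of its class, a carbon-nitrogen bond forms and a carbon-carbon double bond becomes a single bond; the members are steps that start from one molecule, all from a public data set and recomputed here. The class takes in which changing bonds share an atom and leaves out all else in a structure; in size the members go up to 10 non-hydrogen atoms. The reactant is an open-chain diene: a terminal methylene carbon is double-bonded to C3, C3 is singly bonded to C5, and C5 is double-bonded to C7. C3 also carries N4, whose amino group makes a nitrogen-nitrogen unit at that end of the chain. N4 is neutral as drawn and has three substituents. Within the molecule it is joined to C7 only through C3 and C5. In the step, the new bond N4-C7 forms between these two atoms, and C5-C7 drops to a single bond. The product holds a four-membered ring of C3, C5, C7 and N4, with an exocyclic methylene on C3. N4 now bears four substituents and a formal positive charge, C5 a formal negative charge next to its amino group, and C7 a new stereocentre; N4 is drawn as a stereocentre too. On geometries from B3LYP-D3(BJ)/def2-SVP throughout: electronic energies in the gas phase, with barriers from the minimum at the reactant end of the path. +0.2 kcal/mol: by so much this step's barrier moves from B3LYP-D3(BJ)/def2-SVP, 65.0 kcal/mol, to ωB97M-V/def2-TZVP, 65.2 kcal/mol. That move has a median of -0.5 kcal/mol in its class (96 steps computed alike) and runs from -3.4 kcal/mol to +2.8 kcal/mol in eight of ten: this step lies inside that span. A small median move, -0.5 kcal/mol: the allowance is what to mind; take the barrier at B3LYP-D3(BJ)/def2-SVP of a next step computed alike and add the median of its class; the barrier at ωB97M-V/def2-TZVP should lie within 3.3 kcal/mol of that: eight of ten or more of the counted steps lay inside. For this step the sum of 65.0 kcal/mol and the median is 64.5 kcal/mol; the barrier at ωB97M-V/def2-TZVP is 65.2 kcal/mol, 0.7 kcal/mol away, within the allowance; without the median the distance is 0.2 kcal/mol; here the barrier at B3LYP-D3(BJ)/def2-SVP taken as it is lies nearer than the sum. This step belongs to the 96 steps counted.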